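`C[C:1]1(O)C[O:3][CH2:6]1`

Three bonds change as drawn in this step: C1-H6 forms, C6-H6 breaks and C1-C6 breaks. The reactant `CC1(O)COC1`, written with labels as `C[C:1]1(O)C[O:3][CH2:6]1`, is a four-membered cyclic ether. C1 is the ring carbon that carries the methyl group and the hydroxyl group; C6 is a neighbouring ring methylene carbon, bonded to the ring oxygen O3 and to H6. When the bond between C1 and C6 is lost, the ring opens, and H6 passes from one of these carbons to the other. The product `C[C@@H:1](O)C[O+:3]=[CH-:6]` is an open chain. In it C1 holds a hydrogen, the methyl group, the hydroxyl group and the methylene group that leads to O3, while C6 keeps one hydrogen and is drawn with a negative formal charge next to a positively charged O3. C6-O3 rises to a double bond in the drawn product. At the saddle point three of the four named atoms form a ring, and one changing bond lies outside that ring.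

The saddle point and the minima on both sides of it were optimised at B3LYP-D3(BJ)/def2-SVP in the gas phase; every other level enters as a single point on these structures. How high is the barrier for moving a hydrogen while a ring bond is given up? How does the number differ among the four levels? What does the product end of the path cost? For all that comes next, energies are given in electronic energy at B3LYP-D3(BJ)/def2-SVP in the gas phase, unless something else is named, and a barrier is counted from the minimum at the reactant end of the path.

For the climb itself, with the saddle point and the minima on both sides kept as optimised at B3LYP-D3(BJ)/def2-SVP, the barrier in electronic energy above the minimum at the reactant end of the path in the gas phase comes to 78.7 kcal/mol at B3LYP-D3(BJ)/def2-SVP, 79.1 kcal/mol at B3LYP/def2-SVP, 82.4 kcal/mol at M06-2X/def2-TZVP and 82.0 kcal/mol at ωB97M-V/def2-TZVP.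

The two ends of the path are compared next. At the geometry's own level the calculation finds a reaction energy in electronic energy between the minima at the two ends of the path at B3LYP-D3(BJ)/def2-SVP in the gas phase that comes to 50.3 kcal/mol. Leaving the dispersion term out yields a reaction energy in electronic energy between the minima at the two ends of the path at B3LYP/def2-SVP//B3LYP-D3(BJ)/def2-SVP in the gas phase that comes to 49.8 kcal/mol. The next single point has a reaction energy in electronic energy between the minima at the two ends of the path at M06-2X/def2-TZVP//B3LYP-D3(BJ)/def2-SVP in the gas phase that comes to 50.7 kcal/mol. The remaining one has a reaction energy in electronic energy between the minima at the two ends of the path at ωB97M-V/def2-TZVP//B3LYP-D3(BJ)/def2-SVP in the gas phase that comes to 50.4 kcal/mol.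

The shifts of the barrier against the geometry's own level are taken in the same order. As for the dispersion term, at B3LYP-D3(BJ)/def2-SVP, in electronic energy, the D3(BJ) dispersion term moves the barrier, counted from the minimum at the reactant end of the path, by 0.3 kcal/mol, which counts as about the same. Set against B3LYP-D3(BJ)/def2-SVP, M06-2X/def2-TZVP//B3LYP-D3(BJ)/def2-SVP raises the barrier, counted from the minimum at the reactant end of the path, by 3.6 kcal/mol, both in electronic energy in the gas phase. Set against B3LYP-D3(BJ)/def2-SVP, ωB97M-V/def2-TZVP//B3LYP-D3(BJ)/def2-SVP raises the barrier, counted from the minimum at the reactant end of the path, by 3.2 kcal/mol, both in electronic energy in the gas phase.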